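`C[C:8](=[O:9])[N:5](c1ccc(Br)cc1)[SiH3:1]`

A: Start with what is drawn. N5 carries three groups: a para-bromophenyl ring, the silyl group on Si1 and the carbonyl carbon C8. C8 carries a methyl group and is doubly bonded to O9. Si1 carries three hydrogens.

B: And what becomes of that arrangement?

A: The reaction as drawn is `C[C:8](=[O:9])[N:5](c1ccc(Br)cc1)[SiH3:1]>>C/[C:8]([O:9][SiH3:1])=[N:5]\c1ccc(Br)cc1`. Si1-O9 forms and Si1-N5 breaks. On the other side of the arrow, C8-O9 drops to a single bond and N5-C8 rises to a double bond.

As drawn, from left to right, this step is a 1,3-shift of a silyl group from nitrogen to oxygen.

B: What would one expect from the structures alone?

A: The forecaster pictured silicon bridging N5 and O9 in a cyclic arrangement. It expected silicon to tolerate an expansion of its coordination. It reasoned that the lone pair on O9 would begin to bind silicon while Si1-N5 would still be largely intact. The forecaster concluded that Si1-O9 would change earlier along the path than Si1-N5. It reasoned that the cyclic arrangement would be the main cost of the barrier. The forecaster argued that bond making and bond breaking would be coupled through the same silicon, so the path should run in a single stage with no intermediate. It reasoned that two heteroatoms of similar character should give a central transition state.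

B: Then let us walk along the path. What are the terms?

A: Energies are given in electronic energy at B3LYP-D3(BJ)/def2-SVP in the gas phase, unless something else is named, and a barrier is counted from the minimum at the reactant end of the path. Also, by bond order is meant the Wiberg bond order in the IAO basis.

B: Where does the transition state lie?

A: The transition state lies at 45% of the stretch of the path in which the bonds change. For Si1 and its two bonds, 45% into the stretch of the path in which the bonds change, the electronic energy at B3LYP-D3(BJ)/def2-SVP in the gas phase stands at 12.2 kcal/mol above the minimum at the reactant end of the path; Si1-O9 is 1.94 Å long (bond order 0.45), Si1-N5 is 2.04 Å long (0.46).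

B: How high is the barrier?

A: The calculation gives a barrier in electronic energy above the minimum at the reactant end of the path at ωB97M-V/def2-TZVP//B3LYP-D3(BJ)/def2-SVP in the gas phase that comes to 10.7 kcal/mol. Beside it stands a barrier in electronic energy above the minimum at the reactant end of the path at B3LYP-D3(BJ)/def2-SVP in the gas phase that comes to 12.2 kcal/mol. The blind forecast of 22.0 kcal/mol for the barrier in electronic energy above the minimum at the reactant end of the path at B3LYP-D3(BJ)/def2-SVP in the gas phase lies 9.8 kcal/mol over the calculated value.

B: Do Si1-O9 and Si1-N5 change together or one after the other?

A: Si1-O9 is half changed at 40% of the stretch of the path in which the bonds change. Next to that, Si1-N5 is half changed at 47% of that stretch. The blind forecast that Si1-O9 would change before Si1-N5 along the path has the numbers leaning in its favour: they put Si1-O9 ahead, though not by enough on every measure for a firm call.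

B: What about the position of the transition state, judged by bond order?

A: The blind forecast that the transition state would be central holds: the two forming and breaking bonds have made 52% of their change in bond order at the transition state, on average: by that measure (under 40% early, over 60% late) it is central; where it lies on the way, in per cent of the stretch, is another measure.

B: How many stages does the path have?

A: The blind forecast that the path would run in one stage holds: the path has a single stage.

B: What do Si1-O9 and Si1-N5 look like further along?

A: For those two bonds, 76% into the stretch of the path in which the bonds change, the electronic energy at B3LYP-D3(BJ)/def2-SVP in the gas phase stands at 6.9 kcal/mol above the minimum at the reactant end of the path; Si1-O9 is 1.77 Å long (bond order 0.65), Si1-N5 is 2.34 Å long (0.20). At 76% of that stretch the path is not yet at its end: the energy there lies 4.4 kcal/mol above the minimum at the product end of the path. The step has a 2.5 kcal/mol reaction energy in electronic energy between the minima at the two ends of the path at B3LYP-D3(BJ)/def2-SVP in the gas phase.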